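The bonds to be broken in `COC(=O)[C:8]1=[C:1](c2cccc(F)c2)[N:5](C)[C:10](=[O:3])[C:4]1=[O:2]>>COC(=O)[C:8](/[C:1](c1cccc(F)c1)=[N:5]/C)=[C:4]=[O:2].[C-:10]#[O+:3]` are N5-C10 and C10-C4, and no bond has to be made between atoms that were apart. The step drawn here, read from left to right, is a loss of carbon monoxide from a pyrrole-2,3-dione to an imidoylketene. The reactant `COC(=O)[C:8]1=[C:1](c2cccc(F)c2)[N:5](C)[C:10](=[O:3])[C:4]1=[O:2]` contains one five-membered ring of one nitrogen and four carbons. N5 carries a methyl group and is bonded to C1 and C10. C1 carries an aryl ring with a fluorine at a meta position, and it is joined to C8 by the one carbon-carbon double bond of the five-membered ring. C8 carries a methyl ester group, and its other ring neighbour is C4. C4 and C10 are adjacent carbonyl carbons: C4 bears O2 and C10 bears O3. Both bonds that break end at C10, the ring atom between N5 and C4. With these two bonds gone, C10 leaves with O3 alone as `[C-:10]#[O+:3]`, and C10-O3, drawn double in the reactant, is drawn triple in this small molecule. The five-membered ring is then open, and N5, C1, C8 and C4 remain as a chain in `C/[N:5]=[C:1](/[C:8](=[C:4]=[O:2])C(=O)OC)c1cccc(F)c1`. Along this chain, N5-C1 rises to a double bond, which makes an imine with the methyl group on N5. C8-C1 drops to a single bond. C4-C8 rises to a double bond, and C4 now bears two neighbours, C8 and O2, each through a double bond. C1 keeps the aryl ring, and C8 keeps the ester group.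
Gas phase, electronic energies, barriers from the reactant at its lowest located minimum; the geometries come from B3LYP-D3(BJ)/def2-SVP. 42.3 kcal/mol at M06-2X/def2-TZVP, 42.3 kcal/mol at ωB97M-V/def2-TZVP: this step's barrier moves by 0.0 kcal/mol between the two. Among the 84 steps of its class computed alike the median move is +0.1 kcal/mol; between -0.3 kcal/mol and +0.5 kcal/mol lie eight of ten: this step lies inside that span. Between M06-2X/def2-TZVP and ωB97M-V/def2-TZVP the class's median move is small, +0.1 kcal/mol: on a next step of this class computed alike it is the allowance that counts: 0.4 kcal/mol around the barrier at M06-2X/def2-TZVP with the median added, as in eight of ten or more of these steps. On this step itself 42.3 kcal/mol with the median added gives 42.4 kcal/mol, 0.1 kcal/mol from the 42.3 kcal/mol at ωB97M-V/def2-TZVP: within that allowance.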